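`CC[N:7](/[CH:4]=[N:8]/CC#N)[C:5](C)=O`

The bonds at issue are C5-N8, which has to be made, and C5-N7, which has to be broken, in the reaction `CC[N:7](/[CH:4]=[N:8]/CC#N)[C:5](C)=O>>CC/[N:7]=[CH:4]/[N:8](CC#N)[C:5](C)=O`. As drawn, from left to right, this step is a 1,3-shift of an acyl group between the two nitrogens of an amidine. Each side of the reaction is one neutral open-chain molecule, and the two are isomers. In the reactant, N7 has three substituents: an ethyl group, the acetyl group, attached through its carbonyl carbon C5, and the amidine carbon C4. C4 bears one hydrogen and is joined to N8 by a double bond. N8 has one further substituent, a cyanomethyl group, and is bonded to two carbons. Besides N7, C5 bears a methyl group and the carbonyl oxygen. In the product, N7-C4 rises to a double bond and C4-N8 drops to a single bond. N7 now bears the ethyl group as its one substituent beside C4, and N8 holds the acetyl group through C5, beside its cyanomethyl group and C4. Both barriers start from the reactant at its lowest located minimum; B3LYP-D3(BJ)/def2-SVP, gas phase, is the level of geometries, harmonic frequencies and energies alike; in this class one molecule passes through the saddle point. No vibration is ever at rest; what all of them keep at absolute zero is the zero-point energy, and its change enters the barrier. This step has an electronic barrier of 41.0 kcal/mol; with zero-point energy it stands at 38.9 kcal/mol: a correction of -2.1 kcal/mol. 86 steps counted for the class: a median correction of -1.8 kcal/mol, four in five between -2.1 kcal/mol and -1.4 kcal/mol; this step's correction lies at the lower end of that range. The class's lesson for a further step: electronic barrier less 1.8 kcal/mol for the barrier with zero-point energy; a margin of 0.4 kcal/mol covered at least four in five counted steps. Checked on this step itself: 39.2 kcal/mol from the rule, 38.9 kcal/mol from the calculation, a distance of 0.3 kcal/mol, inside the margin.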